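Put yourself where the forecaster stood. It had the structures, the bonds that change and the question, and it had no number from any calculation. You get the same view: `[O-:10][C@@:1]([NH2+:5][C@H]1C(N(C[C@H]1C)OCc1ccccc1)=O)(OC(C)(C)C)Oc1ccccc1.c1[c:9](=[O:3])[nH:6]ccc1>>[C@@H]1([NH:5][C@@:1](OC(C)(C)C)([OH:10])Oc2ccccc2)[C@@H](CN(C1=O)OCc1ccccc1)C.[c:9]1([n:6]cccc1)[OH:3]`. The step is a proton relay through 2-pyridone which converts a zwitterionic tetrahedral adduct into the neutral form.

What can you read off this drawing? In the substrate, C1 carries N5, O10, a phenoxy group and a tert-butoxy group. N5 bears a positive formal charge and O10 a negative one. The pyridone has H6 on its ring nitrogen N6, and O3 is doubly bonded to C9. In the products, O10 carries the former H6 and O3 carries the former H5, with both formal charges gone. Two bonds form, O10-H6 and H5-O3, and two break, N5-H5 and N6-H6.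

So what would someone make of this with no computer at hand? The forecaster reasoned that a separated charge pair would be very high in energy. The forecaster argued that neutralising that pair should be strongly downhill, even after paying for the change of tautomer in the pyridone. The forecaster inferred that such a driving force would keep the barrier down. Both protons should sit close to their acceptors, so little movement of the heavy atoms would be needed.

And the lengths at the transition state? The forecaster judged the alkoxide on O10 to be by far the strongest base present. The forecaster thought the pyridone hydrogen fairly acidic. It expected H6 to be largely delivered at the saddle point, with a short O10-H6 distance. N5-H5 should be stretched only moderately beyond its normal length, with O3 turning strongly basic only as the pyridone gave up H6.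

Now leave the forecast and open the calculation. One note on the ground rules: barriers start from the reactant-side minimum, as gas-phase electronic energy, unless noted; in that minimum the molecules form one complex. A neural network potential named OrbMol v2 gave both energies and geometries.

How high does the barrier lie? The computation gives a barrier of 6.4 kcal/mol. The blind forecast of 3.0 kcal/mol for the barrier turned out 3.4 kcal/mol too low. Beside that stands a reaction energy of -4.2 kcal/mol, between the path's two minima, the products lying together as one complex. A single starting conformer stands behind the barrier.

Turn now to the breaking bond at N5. The optimised structures have an N5-H5 separation of 1.04 Å at the path's reactant end and an N5-H5 distance of 1.31 Å in the transition state. The forecast of 1.12 Å for N5-H5 lay 0.19 Å too short.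

What of the other breaking bond, the one at N6? Here you find N6-H6 at 1.04 Å at the path's start and an N6-H6 distance of 1.10 Å at the transition state. N6-H6 at the saddle point, 1.10 Å, is shorter than N5-H5, 1.31 Å. Over at O3 you read an H5-O3 distance of 1.21 Å at the saddle and an H5-O3 distance of 0.98 Å at the path's product end.

Distances are one measure, and bond orders are another. The Wiberg bond orders were taken from GFN2-xTB. Around H5 you have a bond order of 0.43 for N5-H5 at the transition state beside a bond order of 0.43 for H5-O3. Around H6 you have a bond order of 0.68 for N6-H6 beside a bond order of 0.20 for O10-H6. The two carbon-oxygen bonds carry a bond order of 1.22 for C1-O10 and a bond order of 1.35 for O3-C9.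

That leaves one distance to read, at O10. In the calculation you see an O10-H6 distance of 1.00 Å at the path's end beside O10-H6 of length 1.45 Å at the saddle point. The guess of 1.15 Å for O10-H6 proved 0.30 Å too short. The potential aims to copy ωB97M-V with def2-TZVPD. A fit to DFT on like steps lowered the energy of the saddle point by three tenths of a kcal/mol.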